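`c1ccc(-c2cccc[c:9]2[N+:5]#[C-:4])cc1>>c1ccc(-c2cccc[c:9]2[C:4]#[N:5])cc1`

`c1cc[c:9]([N+:5]#[C-:4])c(C2CCC2)c1>>c1cc[c:9]([C:4]#[N:5])c(C2CCC2)c1`

Each of the two reactions drawn here, read from left to right, is a rearrangement of an isocyanide to a nitrile.

Both reactions start from a benzene ring carrying an isocyano group, which is bound to the ring carbon C9 through its nitrogen N5 and ends in the terminal carbon C4. As drawn, N5 bears a formal positive charge, C4 bears a formal negative charge, and a triple bond joins these two atoms. In each reaction, the C9-C4 bond forms and the C9-N5 bond breaks within a single step. The link to the ring thus passes from nitrogen to carbon, while the triple bond appears on both sides of the arrow. The formal charges are absent from the products. The one group that differs stands on the ring carbon next to C9, so it sits beside an atom that gains one bond and loses another. In the phenyl member, this group is a second benzene ring, attached by a carbon-carbon single bond. In the cyclobutyl member, it is a saturated four-membered carbon ring, attached through one of its ring atoms. Each product is a benzonitrile in which C4 is bound to C9 and N5 is the terminal atom, with the phenyl or cyclobutyl group still on the neighbouring ring carbon.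

The barriers are given in electronic energy, all of them at B3LYP-D3(BJ)/def2-SVP; either member's barrier starts from the reactant at its lowest located minimum; both media use one set of geometries, optimised in the gas phase; which barrier is the lower is said only for gaps over 1.0 kcal/mol. In the gas phase the barrier is 42.2 kcal/mol for the phenyl member and 41.3 kcal/mol for the cyclobutyl member; at 0.9 kcal/mol apart the two are too close to call. For the phenyl member the barrier in a conductor-like polarizable continuum model of acetonitrile is 42.7 kcal/mol, for the cyclobutyl member it is 41.6 kcal/mol; the cyclobutyl member's is the lower by 1.1 kcal/mol. With the change of medium the phenyl member's barrier moves by +0.5 kcal/mol and the cyclobutyl member's by +0.3 kcal/mol; with its sign, as the cyclobutyl member's barrier less the phenyl member's, the gap reads -0.9 kcal/mol and then -1.1 kcal/mol: a move of 0.2 kcal/mol. For the 134 pairs counted in this class, which 132 reactions make up, 0.5 kcal/mol is the median size of a barrier's move and 0.2 kcal/mol that of a gap's; eight of ten gaps move by 0.4 kcal/mol or less; where the gap is called in the gas phase, in 17 pairs, the order holds in the conductor-like model of acetonitrile in 9, turns in none and is too close to call in 8; the count takes in this pair too. As for a further pair of this class, the gap in the gas phase stands for the gap in the conductor-like model of acetonitrile, give or take 0.4 kcal/mol in eight cases of ten; against a gap's 0.2 kcal/mol, a barrier's own median move is 0.5 kcal/mol: twice as much or more; these numbers leave aside how near the continuum model comes to the truth. Worked on this pair: a move of 0.2 kcal/mol, within the allowance of 0.4 kcal/mol; in the gas phase the two are too close to call; in the conductor-like model of acetonitrile the cyclobutyl member has the lower barrier.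

How often such an estimate holds was counted on some computed cases of the class; for further cases it may hold less often.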